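Both reactions keep the same frame: a ring whose nitrogen carries a hydrogen, a carbon-sulfur double bond on that ring, and one water molecule as the partner. Drawn with labels, the fluoro member is `Fc1cccc(=[S:3])[nH:1]1.[OH2:7]>>Fc1cccc([SH:3])[n:1]1.[OH2:7]`, and the methyl member is `Cc1cccc(=[S:3])[nH:1]1.[OH2:7]>>Cc1cccc([SH:3])[n:1]1.[OH2:7]`. In each, H1-N1 breaks and H1-O7 forms; O7-H7 breaks and S3-H7 forms.

One thing differs: the group on the ring carbon bonded to N1, fluoro in one member and methyl in the other. That carbon neither gains nor loses a bond, and it stands next to a reacting atom, N1. What does this exchange do to the barrier? And what does it do to the bonds at the transition state?

Both barriers have to be read on one convention: unless the sentence names something else, read every energy as electronic energy at ωB97M-V/def2-TZVP on geometries from B3LYP-D3(BJ)/ma-def2-SVP (with p functions on hydrogen) in a conductor-like polarizable continuum model of water and every barrier as measured from the separated molecules; the geometries were optimised in that medium too. In the calculation, from the fluoro member to the methyl member the barrier in electronic energy above the separated molecules at ωB97M-V/def2-TZVP//B3LYP-D3(BJ)/ma-def2-SVP (with p functions on hydrogen) in a conductor-like polarizable continuum model of water goes up by 7.4 kcal/mol, from 6.5 kcal/mol to 13.9 kcal/mol.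

A barrier is one number. What has to be known next is where each bond stands at each transition state, and what the terms mean. For what follows, the charges are IAO charges and the bond orders are of Wiberg's kind, in the IAO basis, at B3LYP-D3(BJ)/ma-def2-SVP (with p functions on hydrogen).

The group stands next to N1. How long is H1-N1 at each saddle point? Here H1-N1 at the transition state of the methyl member, 1.49 Å, is shorter than that bond at the transition state of the fluoro member, 1.58 Å. And the bond that H1 is forming with O7? The optimised structures have H1-O7 at 1.05 Å at the transition state of the fluoro member and H1-O7 at 1.08 Å at the transition state of the methyl member. How do the two bonds at H1 stand against each other? At the transition state of the fluoro member, H1-N1 and H1-O7 are about equally far along, and H1-N1 and H1-O7 are about equally far along at the transition state of the methyl member.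

Then the second hydrogen, H7. What has become of its bond to O7? Here O7-H7 at the transition state of the fluoro member, 1.16 Å, is shorter than that bond at the transition state of the methyl member, 1.23 Å. And its new bond to S3? Here S3-H7 at the transition state of the methyl member, 1.65 Å, is shorter than that bond at the transition state of the fluoro member, 1.73 Å.

Where does each saddle point stand on the path? The transition state of the fluoro member is central, and the transition state of the methyl member is late. And where does the step end? As computed, the reaction energy in electronic energy between the separate, relaxed molecules of the two sides at ωB97M-V/def2-TZVP//B3LYP-D3(BJ)/ma-def2-SVP (with p functions on hydrogen) in a conductor-like polarizable continuum model of water for the methyl member, 8.0 kcal/mol, is higher than that for the fluoro member, -1.0 kcal/mol.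

O7 takes H1 and gives up H7. What charge does it carry at each transition state? Here the charge on O7 at the transition state of the methyl member, -0.62 e, is more negative than that at the transition state of the fluoro member, -0.57 e.

Does the charge on O7 go along with the barrier in this pair?

In this pair the lower barrier in electronic energy above the separated molecules at ωB97M-V/def2-TZVP//B3LYP-D3(BJ)/ma-def2-SVP (with p functions on hydrogen) in a conductor-like polarizable continuum model of water goes with the less negative charge on O7 at the transition state.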